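`O=[C:7]1[CH:4]=[C:5](C(F)(F)F)[C@@H:1]1c1ccoc1`

A trifluoromethyl group sits on C5 and a furan ring on C1, and these two carbons are neighbours in a four-membered ring: `O=[C:7]1[CH:4]=[C:5](C(F)(F)F)[C@@H:1]1c1ccoc1>>O=[C:7]=[CH:4]/[C:5](C(F)(F)F)=[CH:1]\c1ccoc1`. As drawn, from left to right, this step is an electrocyclic ring opening of a cyclobutenone to a vinylketene.

The ring of the cyclobutenone holds four carbons, in the order C7, C4, C5, C1. C7 is the carbonyl carbon, with its oxygen outside the ring, and it is joined to C4 and to C1. C4 bears one hydrogen and no other group, and it is tied to C5 by the one carbon-carbon double bond of the ring. C5 carries the trifluoromethyl group. C1 is the saturated ring carbon and the one stereocentre of the molecule: it bears a hydrogen and the furan ring, and its two remaining bonds run to C5 and C7. The furan ring and the trifluoromethyl group keep all their own bonds as drawn, and the carbon-oxygen double bond on C7 stays in place.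

One bond breaks: C7-C1, the ring bond between the carbonyl carbon and the stereocentre. Three other bonds change their order. C7-C4 rises to a double bond, C5-C1 rises to a double bond, and C4-C5 drops to a single bond.

The stereocentre at C1 is gone in the product, an open chain. C7 there bears the oxygen and C4, each by a double bond, and C1 bears its hydrogen and the furan ring at the end of the new double bond to C5, which holds the trifluoromethyl group.

Barriers from the minimum at the reactant end of the path, in electronic energy, in the gas phase, on geometries optimised at B3LYP-D3(BJ)/def2-SVP. This step's barrier reads 26.3 kcal/mol at B3LYP/def2-SVP and 25.7 kcal/mol at B3LYP-D3(BJ)/def2-SVP, a move by -0.6 kcal/mol. Its class, 95 steps computed alike, has a median of -0.6 kcal/mol for that change, with eight of ten from -1.0 kcal/mol to -0.3 kcal/mol: this step lies inside that span. In eight of ten or more of these steps the class's median, added to the barrier at B3LYP/def2-SVP, gave the barrier at B3LYP-D3(BJ)/def2-SVP to within 0.4 kcal/mol: on a next step of the class computed alike allow for that much. On this step itself 26.3 kcal/mol with the median added gives 25.7 kcal/mol, 0.0 kcal/mol from the 25.7 kcal/mol at B3LYP-D3(BJ)/def2-SVP: within that allowance; without the median added the miss is 0.6 kcal/mol; this step is one of the 95 steps counted.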